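Look at the board with me, and start with the groups that sit on the atoms about to react. This is the step as drawn: `C[C:1](=O)[O:5]/[CH:9]=[CH:3]\[CH:2]=[N:7]\c1cccc(C#N)c1>>C[C:1](=O)[N:7](c1cccc(C#N)c1)/[CH:2]=[CH:3]\[CH:9]=[O:5]`. On the left, C1 is the carbonyl carbon of an acetyl group: it bears a methyl group and a doubly bonded oxygen, and its remaining bond goes to O5. O5 is joined to C9, and C9 is doubly bonded to C3. What stands at the other end of the chain? N7, an imine nitrogen, doubly bonded to C2 and carrying a phenyl ring with a cyano group meta to N7. C9, C3 and C2 each carry one hydrogen, and the chain from O5 to N7 counts five atoms. O5 and C2 are drawn cis across the double bond between C9 and C3.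

The step drawn here, read from left to right, is a 1,5-shift of an acyl group from oxygen to nitrogen.

Which bonds change, then? At the acetyl carbon, O5-C1 breaks and N7-C1 forms. And along the chain? N7-C2 drops to a single bond, C2-C3 rises to a double bond, C3-C9 drops to a single bond, and C9-O5 rises to a double bond. The methyl group, the carbonyl oxygen on C1, the phenyl ring and its cyano group keep the bonds they have. What is new on the right? N7 now bears the acetyl group, the aryl ring and C2, which makes it an amide nitrogen. C9 is now an aldehyde carbon with O5 as its carbonyl oxygen. N7 and C9 are drawn cis across the new double bond between C2 and C3.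

Geometries from B3LYP-D3(BJ)/def2-SVP; on them electronic energies in the gas phase, barriers from the reactant at its lowest located minimum. Between B3LYP-D3(BJ)/def2-SVP and B3LYP-D3(BJ)/def2-TZVP this step's barrier moves by +2.2 kcal/mol: from 13.6 kcal/mol to 15.8 kcal/mol. Of its class 96 steps are computed alike: for them that move has a median of +1.9 kcal/mol, and eight of ten lie between +0.8 kcal/mol and +2.5 kcal/mol: this step lies inside that span. In eight of ten or more of these steps the class's median, added to the barrier at B3LYP-D3(BJ)/def2-SVP, gave the barrier at B3LYP-D3(BJ)/def2-TZVP to within 1.1 kcal/mol: on a next step of the class computed alike allow for that much. For this step the sum is 15.5 kcal/mol and the barrier at B3LYP-D3(BJ)/def2-TZVP 15.8 kcal/mol: 0.3 kcal/mol apart, within the allowance; taken as it is, the barrier at B3LYP-D3(BJ)/def2-SVP misses that at B3LYP-D3(BJ)/def2-TZVP by 2.2 kcal/mol; this step is itself among the 96 steps counted.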